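Take the two partners as drawn, and look first at what sits on the reacting atoms. The ketene `O=[C:3]=[CH:2]Cl` has C3 carrying a doubly bonded oxygen and a double bond to C2. C2 carries a chlorine and a hydrogen. The aldehyde `N#Cc1cccc([CH:1]=[O:8])c1` has C1 double-bonded to O8. C1 also carries a hydrogen and a benzene ring, and that ring bears a cyano group in the meta position.

So what has to happen? The product `N#Cc1cccc([C@H:1]2[O:8][C:3](=O)[C@@H:2]2Cl)c1` holds a four-membered ring. Its ring atoms are C1, C2, C3 and O8, and C3 keeps its doubly bonded oxygen outside the ring. The chlorine stays on C2, and the benzene ring stays on C1. Reading across the arrow, you see two bonds form: C2-C1 and C3-O8. C2-C3 drops to a single bond, and so does C1-O8.

What would you forecast from these drawings alone? The forecaster reasoned that C3 should be strongly electrophilic and that O8 should be the nucleophilic partner. O8 should then bond to C3, and charge would shift onto C2. The forecaster pictured C2 turning nucleophilic and swinging toward C1 only afterwards. So C3-O8 was expected to form first and C2-C1 to close later. The forecaster concluded that the path would run through one transition state in two stages. The forecaster judged that this transition state should sit at a central position on the path. For the height of the barrier, the forecaster argued that the cyano group would make O8 a poorer donor and that the first contact would be harder. It reasoned that the reaction would require considerable reorganisation and partial charge separation, and that both would push the barrier up.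

Now walk along the path from the reactant end. Two conventions come first. For the energies, energies are given in electronic energy at B3LYP-D3(BJ)/def2-SVP in the gas phase, unless something else is named, and a barrier is counted from the complex of the two partners. For the bonds, charges are IAO charges and bond orders are Wiberg bond orders in the IAO basis.

Start with the top of the climb. How high is it? The calculation gives a barrier of 17.4 kcal/mol in electronic energy above the complex of the two partners at B3LYP-D3(BJ)/def2-SVP in the gas phase. Beside it stands a barrier of 21.9 kcal/mol in electronic energy above the complex of the two partners at ωB97M-V/def2-TZVP//B3LYP-D3(BJ)/def2-SVP in the gas phase. On the height, the blind forecast of 25.0 kcal/mol for the barrier in electronic energy above the complex of the two partners at B3LYP-D3(BJ)/def2-SVP in the gas phase was 7.6 kcal/mol too high.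

Where on the path does that top stand? The transition state lies at 27% of the stretch of the path in which the bonds change. Compare the two new bonds at that point: C3-O8 is further along than C2-C1 at the transition state. The blind forecast that the transition state would be central does not hold: judged by how far the bond changes have come, the transition state is early.

Now look again at the lengths of C2-C1 and C3-O8, at a point on the product side of the top. 50% into the stretch of the path in which the bonds change, the electronic energy at B3LYP-D3(BJ)/def2-SVP in the gas phase stands at 15.0 kcal/mol above the complex of the two partners; C2-C1 is 2.31 Å long (bond order 0.43), C3-O8 is 1.46 Å long (0.81). Then go on toward the product end with the same two bonds in view. 99% into that stretch the energy stands at -8.7 kcal/mol; C2-C1 is 1.66 Å long (bond order 0.90), C3-O8 is 1.38 Å long (0.99).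

Do the two bonds change together or one after the other? Take them one at a time. C3-O8 reaches half of its change at 27% of the stretch of the path in which the bonds change, and C2-C1 reaches half of its change at 55% of that stretch. As for the sequence, the blind forecast that C3-O8 would change before C2-C1 along the path holds: along the path C3-O8 changes before C2-C1. Finally, on the shape of the path, the forecast that the path would run in two stages does not hold: along the path the bonds change in one stage.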